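`Clc1cccc([C:1](=[O:7])[SiH3:4])c1`

As drawn, C1 carries three groups: O7 through a double bond, a silyl group through Si4, and a phenyl ring that bears chlorine meta to C1. Beside C1, Si4 carries three hydrogens. The step runs `Clc1cccc([C:1](=[O:7])[SiH3:4])c1>>Clc1cccc([C:1][O:7][SiH3:4])c1`. As drawn, from left to right, this step is a 1,2-shift of silicon from carbon to oxygen in an acylsilane. Si4-O7 forms, Si4-C1 breaks, and C1-O7 drops to a single bond. In the product, C1 has two neighbours, O7 and the ring.

From these structures one would expect the preference of silicon for oxygen over carbon to make the shift feasible. The forecaster reasoned that the new silicon-oxygen bond would outweigh the silicon-carbon bond lost. It argued that an oxygen lone pair would donate into the empty orbital of the carbene carbon. Trading a carbonyl double bond for a carbene should still be costly, so the step was expected to be uphill. The forecaster thought that silicon would tolerate bridging between C1 and O7. The saddle point should then lie not far above the product. The forecaster concluded that the forward barrier should combine the reaction energy with a reverse barrier.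

Energies need a convention. Barriers are counted from the reactant at its lowest located minimum; unless something else is named they are given in electronic energy, in the gas phase, at ωB97M-V/def2-TZVP//B3LYP-D3(BJ)/def2-SVP. For the saddle point of this step, the calculation finds a 28.7 kcal/mol barrier in electronic energy above the reactant at its lowest located minimum at ωB97M-V/def2-TZVP//B3LYP-D3(BJ)/def2-SVP in the gas phase. The blind forecast of 32.0 kcal/mol for the barrier in electronic energy above the reactant at its lowest located minimum at ωB97M-V/def2-TZVP//B3LYP-D3(BJ)/def2-SVP in the gas phase came out 3.3 kcal/mol too high.

The same saddle point can be quoted in other kinds of energy. The next kind gives a 28.4 kcal/mol barrier in electronic energy with zero-point energy above the reactant at its lowest located minimum at ωB97M-V/def2-TZVP//B3LYP-D3(BJ)/def2-SVP in the gas phase. Enthalpy brings a 27.9 kcal/mol barrier in enthalpy above the reactant at its lowest located minimum at ωB97M-V/def2-TZVP//B3LYP-D3(BJ)/def2-SVP in the gas phase. Going from electronic energy to free energy (harmonic, 1 atm) at B3LYP-D3(BJ)/def2-SVP in the gas phase moves the barrier, counted from the reactant at its lowest located minimum, by 0.4 kcal/mol, which counts as about the same. In the high-level energies, that kind of count stands at a 29.1 kcal/mol barrier in free energy (harmonic, 1 atm) above the reactant at its lowest located minimum at ωB97M-V/def2-TZVP//B3LYP-D3(BJ)/def2-SVP in the gas phase.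

The treatment of low modes after Grimme places the entropy of each vibration between that of a harmonic oscillator and that of a free rotor, closer to the rotor the softer the vibration, while zero-point energy and enthalpy stay harmonic. This treatment yields a 28.8 kcal/mol barrier in free energy (low modes after Grimme, 1 atm) above the reactant at its lowest located minimum at ωB97M-V/def2-TZVP//B3LYP-D3(BJ)/def2-SVP in the gas phase. The other standard state comes next, and the harmonic treatment there yields a 29.1 kcal/mol barrier in free energy (harmonic, 1 M) above the reactant at its lowest located minimum at ωB97M-V/def2-TZVP//B3LYP-D3(BJ)/def2-SVP in the gas phase. With the low modes treated after Grimme, the same standard state has a 28.8 kcal/mol barrier in free energy (low modes after Grimme, 1 M) above the reactant at its lowest located minimum at ωB97M-V/def2-TZVP//B3LYP-D3(BJ)/def2-SVP in the gas phase.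

A further question is where the count starts. The minimum at the reactant end of the path is a starting point of its own, and from it the calculation has a 28.7 kcal/mol barrier in electronic energy above the minimum at the reactant end of the path at ωB97M-V/def2-TZVP//B3LYP-D3(BJ)/def2-SVP in the gas phase.

Now the destination of the step. The path ends at a 26.3 kcal/mol reaction energy in electronic energy between the minima at the two ends of the path at ωB97M-V/def2-TZVP//B3LYP-D3(BJ)/def2-SVP in the gas phase. The separate molecules show a 26.3 kcal/mol reaction energy in electronic energy between the separate, relaxed molecules of the two sides at ωB97M-V/def2-TZVP//B3LYP-D3(BJ)/def2-SVP in the gas phase. The geometry level shows a 32.9 kcal/mol reaction energy in electronic energy between the minima at the two ends of the path at B3LYP-D3(BJ)/def2-SVP in the gas phase. The blind forecast of 22.0 kcal/mol for the reaction energy in electronic energy between the separate, relaxed molecules of the two sides at ωB97M-V/def2-TZVP//B3LYP-D3(BJ)/def2-SVP in the gas phase came out 4.3 kcal/mol too low.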